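`COC(OC)[C@H:7](C(C)C)[C:2](=O)[N:5]=[N+:1]=[N-:8]>>COC(OC)[C@H:7](C(C)C)[N:5]=[C:2]=O.[N:1]#[N:8]`

`CC(C)[C@H:7](C(C)(C)C)[C:2](=O)[N:5]=[N+:1]=[N-:8]>>CC(C)[C@H:7](C(C)(C)C)[N:5]=[C:2]=O.[N:1]#[N:8]`

The pair shown is made of two reactions of a single class: from left to right as drawn, a Curtius rearrangement each time.

The dimethoxymethyl member and the tert-butyl member differ in one group, the one on C7: in the dimethoxymethyl member it is a carbon carrying one hydrogen and two methoxy groups, in the tert-butyl member a carbon carrying three methyl groups. Left-hand side, each time: one molecule, an acyl azide, with C7 bonded to the carbonyl carbon C2 and C2 bonded to the nitrogen chain N5, N1, N8. Formal charges in that chain: plus on N1, minus on N8. Right-hand side, each time: two molecules, free of formal charges. One is an isocyanate with the chain C7, N5, C2, oxygen; the other is a nitrogen molecule made of N1 and N8. Bond changes, alike for both members: C7-N5 forms. C7-C2 breaks. N5-N1 breaks. C2-N5 rises to a double bond. N1-N8 rises to a triple bond. The changed group sits directly on C7, an atom whose bonds change, on both sides of each reaction. On the left-hand side C7 stands between the group and C2; on the right-hand side C7 stands between the group and N5.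

The structures of reactants and products were optimised once, at B3LYP-D3(BJ)/def2-SVP, and their harmonic frequencies come from that level too; both reaction energies are defined alike: the difference between the separate, relaxed molecules of the two sides, with the left-hand side subtracted; lower means more negative or less positive, and a lower member is named only where the two differ by more than 1.0 kcal/mol; the level B3LYP-D3(BJ)/def2-SVP and the gas phase are common to the four reaction energies; in the zero-point-corrected energy each molecule's electronic energy is raised by the zero-point energy of its harmonic vibrations.

In electronic energy the dimethoxymethyl member shows a reaction energy of -45.0 kcal/mol, the tert-butyl member one of -46.1 kcal/mol, so that the tert-butyl member lies 1.1 kcal/mol lower.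

In the zero-point-corrected energy the reaction energy of the dimethoxymethyl member is -47.6 kcal/mol and that of the tert-butyl member -48.8 kcal/mol, so that the tert-butyl member lies 1.2 kcal/mol lower.

The tert-butyl member's reaction energy less the dimethoxymethyl member's equals the energy of an exchange on paper, in which the tert-butyl member's reaction runs forwards and the dimethoxymethyl member's backwards.

The dimethoxymethyl member's reaction energy shifts by -2.6 kcal/mol between electronic energy and the zero-point-corrected energy; the tert-butyl member's shifts by -2.7 kcal/mol; that takes the difference from -1.1 kcal/mol to -1.2 kcal/mol: a change of 0.1 kcal/mol.

From 203 reactions of this class 297 pairs were formed and counted: this change of the kind of energy shifts a reaction energy by 2.6 kcal/mol and the difference within a pair by 0.1 kcal/mol, median sizes; in eight pairs out of ten the difference changes by at most 0.2 kcal/mol; for the 148 pairs that can be ranked in electronic energy, the ranking in the zero-point-corrected energy is the same in 138, reversed in none and too close to call in 10; this pair is part of that count.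

If a further pair from the class is to be judged, take the difference as it stands in electronic energy and use that value in the zero-point-corrected energy: eight pairs out of ten stay within 0.2 kcal/mol; the ranking is kept in 138 of 148 ranked pairs; single reaction energies are shifted at least twice as much, 2.6 kcal/mol against 0.1 kcal/mol in the median; agreement between the two settings is counted; the accuracy of the harmonic treatment is a separate matter.

Carried over unchanged, this pair's difference would be off by 0.1 kcal/mol, within the 0.2 kcal/mol allowed; and the tert-butyl member keeps the lower reaction energy from electronic energy to the zero-point-corrected energy.

How often such an estimate holds was counted on some computed cases of the class; for further cases it may hold less often.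

With the geometries unchanged, a better level, ωB97M-V/def2-TZVP, gives electronic reaction energies of -53.4 kcal/mol for the dimethoxymethyl member and -55.0 kcal/mol for the tert-butyl member.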